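`N#CC[N:2]=[N+:3]=[N-:8].N#C[C:9](C#N)=[CH2:1]>>N#CC[N:2]1[N:3]=[N:8][CH2:1][C:9]1(C#N)C#N`

`CSc1ccc([N:2]=[N+:3]=[N-:8])cc1.N#C[C:9](C#N)=[CH2:1]>>CSc1ccc([N:2]2[N:3]=[N:8][CH2:1][C:9]2(C#N)C#N)cc1`

Read from left to right, both reactions drawn here are of one class: each is a 1,3-dipolar cycloaddition of an azide to an alkene.

The single change between the two reactions lies on N2 of the azide: the cyanomethyl member carries a cyanomethyl group there, and the 4-(methylthio)phenyl member carries a 4-(methylthio)phenyl group. In each member the azide holds a chain of three nitrogen atoms. N2 bears the group, N3 stands in the middle with a formal positive charge, and N8 stands at the end with a formal negative charge. The alkene is the same molecule in both members. Its C1 is a methylene end, its C9 bears two cyano groups, and a double bond joins C1 to C9.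

The bond changes are the same in both members. Two bonds form, N2-C9 and N8-C1. C9-C1 drops to a single bond, and N2-N3 drops to a single bond. No atom leaves either reactant.

The changed group sits directly on N2, an atom that gains a bond. In the cyanomethyl member, a methylene carbon links N2 to a cyano group. In the 4-(methylthio)phenyl member, a carbon of a benzene ring is bonded to N2, and the methylthio group stands on the opposite carbon of that ring.

Each product contains a ring of five atoms: N2, N3, N8, C1 and C9. In this ring a double bond joins N3 to N8, C1 is a methylene carbon between N8 and C9, and C9 bears both cyano groups. N2 keeps the group of its member.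

At 1.0 kcal/mol or less a gap counts as too close to call; a barrier means, for both members, the height above the separated molecules; no structure is optimised anew for either level: the geometries are those of B3LYP-D3(BJ)/def2-SVP; electronic energy and the gas phase apply to every barrier here.

At M06-2X/def2-TZVP the barrier is 21.2 kcal/mol for the cyanomethyl member and 18.5 kcal/mol for the 4-(methylthio)phenyl member; the gap is 2.7 kcal/mol, and the lower barrier is the 4-(methylthio)phenyl member's.

The barriers at ωB97M-V/def2-TZVP are 19.4 kcal/mol for the cyanomethyl member and 16.8 kcal/mol for the 4-(methylthio)phenyl member; the gap is 2.6 kcal/mol, and the lower barrier is the 4-(methylthio)phenyl member's.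

Going from M06-2X/def2-TZVP to ωB97M-V/def2-TZVP, the barrier of the cyanomethyl member moves by -1.8 kcal/mol, that of the 4-(methylthio)phenyl member by -1.7 kcal/mol; the 4-(methylthio)phenyl member's barrier less the cyanomethyl member's makes a gap of -2.7 kcal/mol before the change and of -2.6 kcal/mol after, a move of 0.1 kcal/mol.

Among 490 counted pairs that 505 reactions of the class form, the sizes of the moves have these medians: 2.3 kcal/mol for a barrier, 0.2 kcal/mol for a gap; for eight of ten gaps the move is 0.4 kcal/mol or less; the order that is called at M06-2X/def2-TZVP, in 271 pairs, stands at ωB97M-V/def2-TZVP in 256, is turned round in none and is too close to call in 15; the count takes in this pair too.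

Turning to a further pair of the class, take the gap at M06-2X/def2-TZVP as the estimate of the gap at ωB97M-V/def2-TZVP, usually to within 0.4 kcal/mol; a single barrier is another matter: its median move, 2.3 kcal/mol, is at least twice the gap's, 0.2 kcal/mol; what is counted is what the change of level does to a pair's gap, not the error of either level.

This pair's own move of the gap, 0.1 kcal/mol, lies within the 0.4 kcal/mol that covers eight cases of ten; the pair's order holds: the 4-(methylthio)phenyl member has the lower barrier at M06-2X/def2-TZVP and at ωB97M-V/def2-TZVP.

How often such an estimate holds was counted on some computed cases of the class; for further cases it may hold less often.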